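What does "the barrier" mean for the step `C/[N:2]=[C:5](\C1CC1)[N-:1][N+:8]#[C:7]c1ccc([N+](=O)[O-])cc1>>C[n:2]1[c:5](C2CC2)[n:1][n:8][c:7]1-c1ccc([N+](=O)[O-])cc1`, and which values can it take?

C7-N2 is the new bond, and the drawing has no bond that breaks outright. Written with localised bonds, C5-N2 drops to a single bond and N1-C5 rises to a double bond in the same step, while C7-N8, drawn as a triple bond in the reactant, drops to a double bond. The reactant is an open chain running N2, C5, N1, N8, C7, with N2 and C7 at its ends, so the new bond closes a ring. The product carries a five-membered ring. N2 bears the methyl group, C5 the cyclopropyl ring and C7 the nitrophenyl ring. The reactant has a formal negative charge on N1 and a formal positive charge on N8, and the product is drawn with neither. As drawn, from left to right, this step is a ring closure of an N-imidoyl nitrile imine to a 4H-1,2,4-triazole.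

How high does the saddle point stand above the reactant? How far does that value move with the kind of energy, with the method and with the medium?

Energies are given in electronic energy at ωB97M-V/def2-TZVP//B3LYP-D3(BJ)/def2-SVP in the gas phase and a barrier is counted from the reactant at its lowest located minimum, unless something else is named. On that footing, the step has a barrier that comes to 4.0 kcal/mol above the reactant at its lowest located minimum, in electronic energy at ωB97M-V/def2-TZVP//B3LYP-D3(BJ)/def2-SVP in the gas phase.

Now the kind of energy changes, one term at a time. Zero-point energy is the vibrational energy that a molecule keeps even at absolute zero. With this term included, the calculation arrives at a barrier that comes to 3.6 kcal/mol above the reactant at its lowest located minimum, in electronic energy with zero-point energy at ωB97M-V/def2-TZVP//B3LYP-D3(BJ)/def2-SVP in the gas phase. Next stands a barrier that comes to 3.1 kcal/mol above the reactant at its lowest located minimum, in enthalpy at ωB97M-V/def2-TZVP//B3LYP-D3(BJ)/def2-SVP in the gas phase. Passing to free energy, the step shows a barrier that comes to 4.6 kcal/mol above the reactant at its lowest located minimum, in free energy (harmonic, 1 atm) at ωB97M-V/def2-TZVP//B3LYP-D3(BJ)/def2-SVP in the gas phase. The treatment of the low modes comes next, and with it the step has a barrier that comes to 4.4 kcal/mol above the reactant at its lowest located minimum, in free energy (low modes after Grimme, 1 atm) at ωB97M-V/def2-TZVP//B3LYP-D3(BJ)/def2-SVP in the gas phase. The standard state is the remaining choice. For the harmonic treatment, the step then has a barrier that comes to 4.6 kcal/mol above the reactant at its lowest located minimum, in free energy (harmonic, 1 M) at ωB97M-V/def2-TZVP//B3LYP-D3(BJ)/def2-SVP in the gas phase. For the treatment after Grimme, the computed value is a barrier that comes to 4.4 kcal/mol above the reactant at its lowest located minimum, in free energy (low modes after Grimme, 1 M) at ωB97M-V/def2-TZVP//B3LYP-D3(BJ)/def2-SVP in the gas phase.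

The structures now stay fixed and the method is varied. Set side by side, one set of structures, the saddle point and the minima on both sides as optimised at B3LYP-D3(BJ)/def2-SVP, gives a barrier in electronic energy above the reactant at its lowest located minimum in the gas phase of 4.1 kcal/mol at B3LYP-D3(BJ)/def2-SVP, 4.3 kcal/mol at B3LYP-D3(BJ)/def2-TZVP, 5.2 kcal/mol at M06-2X/6-31G(d) and 4.0 kcal/mol at ωB97M-V/def2-TZVP. With the basis set alone replaced, from B3LYP-D3(BJ)/def2-SVP to B3LYP-D3(BJ)/def2-TZVP//B3LYP-D3(BJ)/def2-SVP the barrier, counted from the reactant at its lowest located minimum, moves by 0.2 kcal/mol: the two values count as about the same; both barriers are in electronic energy in the gas phase. With functional and basis set both replaced, from B3LYP-D3(BJ)/def2-SVP to M06-2X/6-31G(d)//B3LYP-D3(BJ)/def2-SVP the barrier, counted from the reactant at its lowest located minimum, rises by 1.1 kcal/mol; both barriers are in electronic energy in the gas phase.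

The medium comes last, with two continuum models for each of two solvents. For the conductor-like model, going from the gas phase to a conductor-like polarizable continuum model of acetonitrile at B3LYP-D3(BJ)/def2-SVP, in electronic energy, moves the barrier, counted from the reactant at its lowest located minimum, by 0.6 kcal/mol: the two values count as about the same. Staying with that solvent and passing to the other model, going from the gas phase to the SMD (solvation model based on density) continuum model of acetonitrile at B3LYP-D3(BJ)/def2-SVP, in electronic energy, moves the barrier, counted from the reactant at its lowest located minimum, by 0.8 kcal/mol: the two values count as about the same. In the second solvent, going from the gas phase to a conductor-like polarizable continuum model of toluene at B3LYP-D3(BJ)/def2-SVP, in electronic energy, moves the barrier, counted from the reactant at its lowest located minimum, by 0.3 kcal/mol: the two values count as about the same. With the other model in that second solvent, going from the gas phase to the SMD (solvation model based on density) continuum model of toluene at B3LYP-D3(BJ)/def2-SVP, in electronic energy, moves the barrier, counted from the reactant at its lowest located minimum, by 0.6 kcal/mol: the two values count as about the same.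

Where does the step lead? The path has a reaction energy of -55.1 kcal/mol between the minima at the two ends of the path, in electronic energy at B3LYP-D3(BJ)/def2-SVP in the gas phase. The step ends with a reaction energy of -64.7 kcal/mol between the minima at the two ends of the path, in electronic energy at ωB97M-V/def2-TZVP//B3LYP-D3(BJ)/def2-SVP in the gas phase.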